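`COC(=O)[C:4](C#N)=[N+:2]=[N-:7].CCO[C:5]#[CH:1]`

Let us put the bonds on the board. C4-C1 forms and N7-C5 forms; these are the two new bonds. The partners are the diazo compound `COC(=O)[C:4](C#N)=[N+:2]=[N-:7]` and the ethoxy alkyne `CCO[C:5]#[CH:1]`, and what we want to reach is `CCO[C:5]1=[CH:1][C@@:4](C#N)(C(=O)OC)[N:2]=[N:7]1`.

We read the labels off the drawings. C4 is the diazo carbon; it bears the cyano group and the methyl ester group, and it is double-bonded to N2. N2 carries the formal positive charge, and the terminal N7 carries the formal negative charge. In the alkyne, C5 bears the ethoxy oxygen and C1 is the end that carries hydrogen. So carbon meets carbon at one end of the diazo unit, and nitrogen meets the oxygen-bearing carbon at the other end.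

The remaining bonds go along with this. C4-N2 drops to a single bond. C1-C5 drops to a double bond. In the product C4 has four single bonds: to C1, to N2, to the cyano carbon and to the ester carbon. The product ring as drawn has five members, namely C5, C1, C4, N2 and N7.

What is open? How high is the climb? Where along the path does the transition state lie? How far have the two new bonds come at a given point, and does the path run in one stage or in several?

We need conventions for what comes next. For the energies, unless something else is named, an energy here is an electronic energy at B3LYP-D3(BJ)/def2-SVP in the gas phase, and a barrier is counted from the complex of the two partners. For the bonds, bond orders are Wiberg bond orders in the IAO basis and charges are IAO charges.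

We start at the reactant end and look at the two gaps that have to close, carbon to carbon and nitrogen to carbon. In the calculation, 3% into the stretch of the path in which the bonds change, the electronic energy at B3LYP-D3(BJ)/def2-SVP in the gas phase stands at 16.0 kcal/mol above the complex of the two partners; C4-C1 is 2.54 Å long (bond order 0.06), N7-C5 is 2.57 Å long (0.06).

Next we ask for the top of the profile. The computed path has a 23.9 kcal/mol barrier in electronic energy above the complex of the two partners at B3LYP-D3(BJ)/def2-SVP in the gas phase. A single-point energy on the same geometries gives a 27.0 kcal/mol barrier in electronic energy above the complex of the two partners at ωB97M-V/def2-TZVP//B3LYP-D3(BJ)/def2-SVP in the gas phase.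

Where does that top sit? On this path the transition state comes at 30% of the stretch of the path in which the bonds change, and judged by how far the bond changes have come, the transition state is early.

How do the two new bonds run through their change? For the carbon-carbon bond, C4-C1 reaches half of its change at 44% of the stretch of the path in which the bonds change. For the nitrogen-carbon bond, N7-C5 reaches half of its change at 50% of that stretch. As for the profile as a whole, the path has a single stage.

Now we walk on toward the product end and look at the same two contacts again, at their lengths, at their bond orders, and at the energy counted from the complex. There, 75% into the stretch of the path in which the bonds change, the electronic energy at B3LYP-D3(BJ)/def2-SVP in the gas phase stands at 12.0 kcal/mol below the complex of the two partners; C4-C1 is 1.71 Å long (bond order 0.88), N7-C5 is 1.82 Å long (0.77).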